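On seeing `C[C:3]1=[CH:7][CH:1](O)[NH:2][O:9]1` the forecaster thought of a ring coming apart. The ring as drawn has five members: C1, N2, O9, C3 and C7. C1 bears a hydroxyl group and C3 a methyl group. The products are `[CH:7]#[C:3]C`, built from C3 and C7, and `[H]/[O+]=[CH:1]\[NH:2][O-:9]`, built from C1, N2 and O9. To get there C3-O9 breaks and C1-C7 breaks, and nothing else leaves its place.

What would such a step cost? The forecaster reasoned that two sigma bonds would be traded for a single new pi bond in the alkyne and a fragment with separated charges. It thought that this fragment would be of high energy, since its positive charge would sit on an oxygen that carries a hydrogen. The hydroxyl group on C1 and the methyl group on C3 were expected to help only slightly. The forecaster concluded that the barrier should be large.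

Where on the path would the saddle point lie? The forecaster argued that an endothermic reaction should have a late transition state, and that both breaking bonds should by then be stretched beyond ordinary sigma bonds. It reasoned that the carbon-oxygen bond should be the weaker and more polar of the two, so it expected C3-O9 to be the more stretched. The carbon-carbon bond was expected to be stronger, so the forecaster guessed a somewhat shorter distance for C1-C7.

Now the calculation, one question at a time. What has to be known at the start is the ground against which any stretch is read. The optimised ring has a C3-O9 distance of 1.36 Å at the reactant end of the path and a C1-C7 distance of 1.50 Å. How long is the carbon-oxygen contact at the top of the path? The saddle point, where the reacting atoms form a ring of five, shows a C3-O9 distance of 2.22 Å at the transition state. On that distance, the forecast of 2.20 Å for C3-O9 was 0.02 Å too short, which counts as a hit. And the carbon-carbon contact? There the computed geometry has a C1-C7 distance of 2.23 Å. The forecast of 2.10 Å for C1-C7 was 0.13 Å too short, which counts as a hit.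

A distance alone does not say how much bonding remains, and a measure must be named for that: the charges are IAO charges and the bond orders are of Wiberg's kind, in the IAO basis, at B3LYP-D3(BJ)/def2-SVP. By that measure, the bond order of C3-O9 at the transition state, 0.24, and that of C1-C7, 0.28, are about the same. How far has each bond come? C3-O9 has made 78% of its change in bond order at the transition state, and C1-C7 has made 72% of its change in bond order. The bonds that stay in the fragments can be asked as well: the saddle point carries a bond order of 2.55 for C3-C7 and a bond order of 1.35 for C1-N2. The two breaking bonds have made 75% of their change in bond order on average. As for the place of the saddle point on the path, the blind forecast that the transition state would be late holds: the transition state is late.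

What remains is the height, and a height needs a convention: barriers are counted from the minimum at the reactant end of the path; unless something else is named they are given in electronic energy, in the gas phase, at M06-2X/def2-TZVP//B3LYP-D3(BJ)/def2-SVP. What separates the two ends of the path? The calculation gives a reaction energy in electronic energy between the minima at the two ends of the path at M06-2X/def2-TZVP//B3LYP-D3(BJ)/def2-SVP in the gas phase that comes to 52.5 kcal/mol. Does the climb depend on the functional? The geometry level itself returns a 66.4 kcal/mol barrier in electronic energy above the minimum at the reactant end of the path at B3LYP-D3(BJ)/def2-SVP in the gas phase. A second look at the same structures yields a 72.3 kcal/mol barrier in electronic energy above the minimum at the reactant end of the path at ωB97M-V/def2-TZVP//B3LYP-D3(BJ)/def2-SVP in the gas phase. The third comes out as a 70.6 kcal/mol barrier in electronic energy above the minimum at the reactant end of the path at M06-2X/def2-TZVP//B3LYP-D3(BJ)/def2-SVP in the gas phase. Set against that number, the blind forecast of 42.0 kcal/mol for the barrier in electronic energy above the minimum at the reactant end of the path at M06-2X/def2-TZVP//B3LYP-D3(BJ)/def2-SVP in the gas phase was 28.6 kcal/mol too low.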